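As drawn, `CC[C:1](C(=[OH+])/[CH:6]=[CH:5]/F)=[CH2:3]>>CC[C+:1]1C(O)=[CH:6][C@H:5](F)[CH2:3]1` carries an ethyl group on C1 and a fluorine atom on C5, and a protonated carbonyl group links C1 to C6. The step drawn here, read from left to right, is a Nazarov cyclisation. The reactant is a cation with its formal positive charge on the carbonyl oxygen, which bears one hydrogen. Two carbon-carbon double bonds flank the carbonyl carbon. On one side stands C1, joined by a double bond to C3, a methylene end with two hydrogens; the ethyl group is the third substituent of C1. On the other side stands C6, a carbon with one hydrogen, joined by a double bond to C5. C5 bears one hydrogen and the fluorine atom, and across C6-C5 the fluorine and the carbonyl carbon are drawn trans. C3 and C5 are the two ends of a chain of five carbons, and the reactant has no bond between them. In the step, the new bond C3-C5 forms between these ends. C3-C1 drops to a single bond, and C6-C5 drops to a single bond. The product holds a new five-membered ring of carbon atoms: C1, C3, C5, C6 and the former carbonyl carbon. In this ring C3 is a methylene group, C5 is a stereocentre bearing fluorine and hydrogen, and C6 keeps its hydrogen and is double-bonded to the carbon that now carries a hydroxyl group. The formal positive charge stands on C1, which bears the ethyl group and no hydrogen. Both barriers count from the reactant at its lowest located minimum, at B3LYP-D3(BJ)/def2-SVP in the gas phase, with geometries and harmonic frequencies of that level; in this class one molecule passes through the saddle point. The energy that vibrations keep at absolute zero, the zero-point energy, differs between starting point and saddle point: that difference is added. A correction of -0.9 kcal/mol leads from 17.2 kcal/mol in electronic energy to 16.3 kcal/mol with zero-point energy. 133 reactions of the class are counted: their median correction is -0.8 kcal/mol, and four of five run from -1.0 kcal/mol to -0.5 kcal/mol. Among these reactions a correction of -0.8 kcal/mol brought the electronic barrier to the one with zero-point energy, within a margin of 0.3 kcal/mol, in at least four cases in five. 17.2 kcal/mol less 0.8 kcal/mol leaves 16.4 kcal/mol; computed: 16.3 kcal/mol; the gap, 0.1 kcal/mol, lies inside the margin.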